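The reaction as drawn is `C(=O)(CN1C(=O)[C:9](=[CH2:2])N(C1=O)Cc1cc([N+](=O)[O-])ccc1)O.C1CCC[CH:3]C1>>O=C1N(Cc2cc(ccc2)[N+](=O)[O-])[C:9](C(=O)N1CC(=O)O)[CH2:2][CH:3]1CCCCC1`. On the alkene side, C9 carries two ring neighbours, a carbonyl carbon and the nitrogen that bears the nitrobenzyl group, while C2 is a methylene end with two hydrogens. In the cyclohexyl radical, C3 is the radical carbon, with one hydrogen and two ring methylene neighbours. In kind, the step is an attack of a carbon radical at the unsubstituted end of an alkene that bears a carbonyl group. One bond forms, C2-C3, and C2-C9 turns into a single bond. In the product as drawn, the unpaired electron stands on C9, between the carbonyl carbon and the nitrogen.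

What is open can be put as questions. How long is C2-C3 in the transition state, and how far has C2-C9 stretched there from its length in the reactant? How high is the barrier, and where does the step finish in energy?

The transition state has C2-C3 at 2.44 Å in the transition state, alongside C2-C9 measuring 1.34 Å at the transition state. The reactant side has a C2-C9 length of 1.32 Å at the start of the path. The product side has C2-C3 measuring 1.54 Å in the path's last minimum, alongside C2-C9 measuring 1.48 Å at the product end of the path.

Now the energies. Barriers start from the partners' complex, as gas-phase electronic energy. Behind the energies and coordinates stands a neural network potential, OrbMol v2. For the addition of C3 to C2, the calculation gives a 2.7 kcal/mol barrier. The step as drawn comes with a reaction energy of -37.6 kcal/mol from one end of the path to the other. A single arrangement and conformer of the partners was followed, and a lower one may exist. The potential mimics ωB97M-V/def2-TZVPD.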